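The question is how this step runs from the reactant end to the product end and how high its barrier is: `C/[CH:4]=[N+:3](/C)[O-:8].CC[N:7]=[C:5]=[S:2]>>CC/[N:7]=[C:5]1\[O:8][N:3](C)[C@H:4](C)[S:2]1`.

At the reactant end stand `C/[CH:4]=[N+:3](/C)[O-:8]` and `CC[N:7]=[C:5]=[S:2]`. C4 carries a methyl group and a hydrogen and is doubly bonded to N3. N3 carries another methyl group and O8, with a formal positive charge on N3 and a formal negative charge on O8. The three atoms C4, N3 and O8 make up one connected unit, with C4 and O8 at its two ends. In the other molecule an ethyl group is bonded to N7, and C5 stands between N7 and S2 with a double bond to each.

The drawn product holds a five-membered ring. Its members are C5, O8, N3, C4 and S2, and neither N3 nor O8 carries a formal charge there. C5 is bonded to three atoms, namely S2, O8 and N7, and the double bond to N7 lies outside the ring. C4 is now a stereocentre, bearing its methyl group, its hydrogen, N3 and S2.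

Reading the two sides against each other, two bonds form: C4-S2 joins one end of the unit to sulfur, and O8-C5 joins the other end to the central carbon. In the same step C4-N3 drops to a single bond, and S2-C5 drops to a single bond. N3-O8 is drawn as a single bond on both sides, and N7-C5 as a double bond on both sides.

As drawn, from left to right, this step is a 1,3-dipolar cycloaddition of a nitrone to an isothiocyanate.

This way round at the carbon-sulfur double bond is one of several ways in which these two partners could add: at either double bond of the isothiocyanate group, and either way round at each; calculation alone does not settle which way such partners take in an experiment.

Now the path. For all that comes next, energies are given in electronic energy at B3LYP-D3(BJ)/def2-SVP in the gas phase and a barrier is counted from the complex of the two partners, unless something else is named. By bond order is meant the Wiberg bond order in the IAO basis.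

The pairs to look at are C4 with S2 and O8 with C5. At 1% of the stretch of the path in which the bonds change, the electronic energy at B3LYP-D3(BJ)/def2-SVP in the gas phase is 7.2 kcal/mol above the complex of the two partners, with C4-S2 at 2.91 Å (bond order 0.04), O8-C5 at 2.44 Å (0.07).

With C4-S2 and O8-C5 in view, where does the transition state lie? The transition state is reached at 51% of the stretch of the path in which the bonds change. Judged by how far the bond changes have come at the transition state, 43% on average (under 40% early, over 60% late), the transition state is central; the per cent of the stretch says where it lies on the way, which is another measure. Along the path the bonds change in one stage.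

How high is the barrier to forming C4-S2 and O8-C5? The calculation gives a barrier that comes to 19.4 kcal/mol in electronic energy above the complex of the two partners at B3LYP-D3(BJ)/def2-SVP in the gas phase. Beside it stands a barrier that comes to 19.6 kcal/mol in electronic energy above the complex of the two partners at ωB97M-V/def2-TZVP//B3LYP-D3(BJ)/def2-SVP in the gas phase.

What lengths and bond orders do C4-S2 and O8-C5 have at the transition state? At 51% of the stretch of the path in which the bonds change, the electronic energy at B3LYP-D3(BJ)/def2-SVP in the gas phase is 19.4 kcal/mol above the complex of the two partners, with C4-S2 at 2.50 Å (bond order 0.35), O8-C5 at 1.83 Å (0.48).

From the point at 51% of that stretch the energy has 20.7 kcal/mol yet to fall to the minimum at the product end of the path.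

The step has a reaction energy that comes to -1.3 kcal/mol in electronic energy between the minima at the two ends of the path at B3LYP-D3(BJ)/def2-SVP in the gas phase. With the geometries unchanged, a better level, ωB97M-V/def2-TZVP, gives this step a reaction energy of -9.7 kcal/mol.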